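Look at the groups around the reacting atoms in this reaction, as drawn: `C/C(c1ccncc1)=[C:3]1/[CH2:6][C:9](=O)[O:5]1>>CC(c1ccncc1)=[C:3]=[CH2:6].O=[C:9]=[O:5]`. What sits on C3? It carries no hydrogen: it stands in the ring, bonded to O5 and C6, and a double bond links it to a carbon outside the ring. That outer carbon bears a methyl group and a pyridine ring, joined through the ring carbon opposite the nitrogen. What sits on C6? Two hydrogens, and its neighbours are C3 and C9, so it is a methylene group. And C9? It bears a carbonyl oxygen and is bonded to O5 as well, so C9 and O5 belong to the ester group of the lactone.

The step drawn here, read from left to right, is a loss of carbon dioxide from a 4-alkylidene beta-lactone to an allene.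

You now have the reactant, `C/C(=[C:3]1/[CH2:6][C:9](=O)[O:5]1)c1ccncc1`, and the two products, `[CH2:6]=[C:3]=C(C)c1ccncc1` and `O=[C:9]=[O:5]`. The lactone ring of the reactant has four members. What must happen to get from one side to the other? C6-C9 breaks, and O5-C3 breaks. These two bonds share no atom, so the ring comes apart into two molecules. C6-C3 rises to a double bond, and C9-O5 rises to a double bond.

Where does each atom end up? C3 and C6 stay bonded and go into the allene. C3 is its central atom, with one double bond to C6 and another to the carbon bearing the methyl group and the pyridine ring. C6 is the methylene end and keeps its two hydrogens. C9 and O5 stay bonded and leave in carbon dioxide, where C9 has double bonds to O5 and to the former carbonyl oxygen. The methyl group and the pyridine ring stay on their carbon, and none of their bonds is among those that change.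

So you have two bonds to break and two to raise to double bonds. How far have the breaking bonds come at the saddle point, and where does this step stand among its like?

Energies are electronic, at B3LYP-D3(BJ)/def2-SVP in the gas phase, counted from the minimum at the reactant end of the path; how far a bond has come means the share made of its change in Wiberg bond order between the path's two ends. The barrier comes to 48.1 kcal/mol, the reaction energy to -3.4 kcal/mol. The saddle point has C6-C9 at 1.80 Å (bond order 0.54) and O5-C3 at 2.15 Å (bond order 0.20). At the saddle point the two breaking bonds have come 61% of their way on the mean; its class, 39 steps computed alike, has a median of 61%, with eight of ten from 60% to 63%: this step lies at that median. Cut in two at their median reaction energy, -3.5 kcal/mol, these steps stand so: the more downhill half has its saddle points at a median of 62%, the other half at 61%: within a point of each other: in this class the two halves do not part; this step is of the less downhill half. Three classes computed alike, in the order of their median reaction energies, each with that median and with the median of how far the bonds have come at its saddle points: an oxidation of a sulfide or thiophene at sulfur by a peracid, 79 steps: -42.1 kcal/mol, 26%; a hetero-Diels-Alder reaction of a heterodiene with an alkene, 153 steps: -28.7 kcal/mol, 36%; this step's class, 39 steps: -3.5 kcal/mol, 61%. Over the steps of this step's class the bond in C6-C9's place is the further along at the saddle point in 0 of every 100, the one in O5-C3's place in 97; in 3 the two are level or no call can be made; in this step O5-C3 is the further along. In this step's class the bonds have come within 2 points of the class's median in eight of ten or more of the steps: so much to allow for on a next step of the class. At the more reliable ωB97M-V/def2-TZVP the median reaction energy for the oxidation of a sulfide or thiophene at sulfur by a peracid would be about -52 kcal/mol in place of -42.1 kcal/mol.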